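`C/[N:8]=[N+:3](\C)[N-:7]C(=O)C(F)(F)F.C[CH:4]=[CH2:5]>>C[N:8]1[N:3](C)[N:7](C(=O)C(F)(F)F)[C@@H:4](C)[CH2:5]1`

`COC(=O)C[N-:7]/[N+:3](C)=[N:8]/C.C[CH:4]=[CH2:5]>>COC(=O)C[N:7]1[N:3](C)[N:8](C)[CH2:5][C@@H:4]1C`

As drawn, from left to right, either reaction is a 1,3-dipolar cycloaddition of an azimine to an alkene.

Both reactions use the same alkene, propene, and the same three-nitrogen chain. In that chain N8 carries a methyl group and is double-bonded to N3. N3 carries a second methyl group and the formal positive charge, and N7 carries the formal negative charge. On the alkene side, C4 bears the methyl group of propene and C5 is the methylene end. The bench chemist's sketch is the same for both: two bonds form, N8-C5 and N7-C4, and no bond breaks outright. The alkene bond C5-C4 drops to a single bond, and so does N8-N3.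

One group is changed, and it sits directly on N7, an atom that takes on a new bond. The trifluoroacetyl member has a trifluoroacetyl group there, joined through its carbonyl carbon. The (methoxycarbonyl)methyl member has a (methoxycarbonyl)methyl group there, joined through a methylene carbon that separates N7 from the ester. Each product is a saturated five-membered ring, a triazolidine, made of N8, N3, N7, C4 and C5. Methyl groups stand on N8, N3 and C4, and the changed group stays on N7.

Gaps of 1.0 kcal/mol or less are left uncalled; both levels use one set of geometries, optimised at B3LYP-D3(BJ)/def2-SVP; either member's barrier starts from the separated molecules; every barrier below is an electronic energy in the gas phase. Each member's transition state is the endo one; the exo paths are not compared here. At B3LYP-D3(BJ)/def2-SVP the calculation gives 5.0 kcal/mol for the trifluoroacetyl member and 21.4 kcal/mol for the (methoxycarbonyl)methyl member: the two lie 16.4 kcal/mol apart, and the trifluoroacetyl member has the lower barrier. At ωB97M-V/def2-TZVP one finds a barrier of 12.1 kcal/mol for the trifluoroacetyl member and of 27.8 kcal/mol for the (methoxycarbonyl)methyl member, a gap of 15.7 kcal/mol with the trifluoroacetyl member as the lower. From B3LYP-D3(BJ)/def2-SVP to ωB97M-V/def2-TZVP the trifluoroacetyl member's barrier moves by +7.1 kcal/mol and the (methoxycarbonyl)methyl member's by +6.4 kcal/mol; taken as the (methoxycarbonyl)methyl member's barrier less the trifluoroacetyl member's, the gap is +16.4 kcal/mol at B3LYP-D3(BJ)/def2-SVP and +15.7 kcal/mol at ωB97M-V/def2-TZVP, a move of 0.7 kcal/mol. Taking the counted pairs of the class together, 189 pairs of 162 reactions, the sizes of the moves have these medians: 7.7 kcal/mol for a barrier, 0.8 kcal/mol for a gap; for eight of ten gaps the move is 1.4 kcal/mol or less; the order that is called at B3LYP-D3(BJ)/def2-SVP, in 117 pairs, stands at ωB97M-V/def2-TZVP in 91, is turned round in none and is too close to call in 26; the count takes in this pair too. When a further pair of the class is taken up, the gap at ωB97M-V/def2-TZVP is usually found within 1.4 kcal/mol of the gap at B3LYP-D3(BJ)/def2-SVP; against a gap's 0.8 kcal/mol, a barrier's own median move is 7.7 kcal/mol: twice as much or more; how true either level is lies outside these numbers. For this pair the gap's move is 0.7 kcal/mol: within the 1.4 kcal/mol that covers eight cases of ten; the trifluoroacetyl member has the lower barrier at B3LYP-D3(BJ)/def2-SVP and at ωB97M-V/def2-TZVP alike: the order holds.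

How often such an estimate holds was counted on some computed cases of the class; for further cases it may hold less often.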